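Trace the step `C[Se@:7](=[O:9])[CH2:1]/[CH:6]=[CH:3]/c1ccc(C(F)(F)F)cc1>>C[Se:7][O:9][C@H:3](c1ccc(C(F)(F)F)cc1)[CH:6]=[CH2:1]` along its path from the reactant end to the product end, and state how high its barrier is.

The bonds change in a ring of five atoms: Se7, C1, C6, C3 and O9. Going round it, Se7 is bonded to C1, C1 to C6, C6 to C3 by a double bond, and O9 to Se7 by a double bond, and the one pair with no bond in the reactant is C3 and O9. Se7 also carries a methyl group. C3 also carries a hydrogen and a benzene ring, and a trifluoromethyl group stands para to the chain on that ring. Neither that ring nor the methyl group holds a bond that changes as drawn.

On the right of the arrow, Se7 holds only the methyl group and O9, O9 is joined to C3, and C1 and C6 form a vinyl end on C3. On the left the stereocentre is Se7, on the right it is C3. As drawn, C3-O9 forms and C1-Se7 breaks, while C6-C1 rises to a double bond, C3-C6 drops to a single bond and Se7-O9 drops to a single bond.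

The step drawn here, read from left to right, is a [2,3]-sigmatropic rearrangement of an allylic sulfoxide or selenoxide (the Mislow-Evans type).

Three things are open: where the transition state lies, how far the bond changes have come there, and how high it stands. Along the path the bonds change in one stage. For all that comes next, energies are given in electronic energy at B3LYP-D3(BJ)/def2-SVP in the gas phase, unless something else is named, and a barrier is counted from the minimum at the reactant end of the path. Throughout, bond orders are Wiberg bond orders in the IAO basis.

On the climb the bonds to look at are C3-O9 and C1-Se7: the point at 26% of the stretch of the path in which the bonds change has an electronic energy at B3LYP-D3(BJ)/def2-SVP in the gas phase of 5.4 kcal/mol above the minimum at the reactant end of the path, with 2.42 Å for C3-O9 (bond order 0.13), 2.28 Å for C1-Se7 (0.61).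

Where does the transition state lie? The transition state comes at 52% of the stretch of the path in which the bonds change.

What lengths and bond orders do C3-O9 and C1-Se7 have at the transition state? The point at 52% of the stretch of the path in which the bonds change has an electronic energy at B3LYP-D3(BJ)/def2-SVP in the gas phase of 8.3 kcal/mol above the minimum at the reactant end of the path, with 2.11 Å for C3-O9 (bond order 0.33), 2.61 Å for C1-Se7 (0.34).

How far have the bond changes come there? Judged by how far the bond changes have come at the transition state, 44% on average (under 40% early, over 60% late), the transition state is central; the per cent of the stretch says where it lies on the way, which is another measure.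

How high is this saddle point? The calculation gives a barrier of 8.3 kcal/mol at B3LYP-D3(BJ)/def2-SVP in the gas phase, in electronic energy, above the minimum at the reactant end of the path. Beside it stands a barrier of 16.3 kcal/mol at ωB97M-V/def2-TZVP//B3LYP-D3(BJ)/def2-SVP in the gas phase, in electronic energy, above the minimum at the reactant end of the path.

Then C3-O9 and C1-Se7 come up once more: the point at 76% of the stretch of the path in which the bonds change has an electronic energy at B3LYP-D3(BJ)/def2-SVP in the gas phase of 2.7 kcal/mol above the minimum at the reactant end of the path, with 1.68 Å for C3-O9 (bond order 0.72), 2.83 Å for C1-Se7 (0.12).

The path goes on beyond the point at 76% of that stretch: the energy there is still 16.5 kcal/mol above the minimum at the product end of the path. The step has a -13.8 kcal/mol reaction energy at B3LYP-D3(BJ)/def2-SVP in the gas phase, in electronic energy, between the minima at the two ends of the path.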